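`c1ccc([C:6]#[N+:5][CH2-:7])cc1.Fc1ccccc1[C:2]#[CH:4]`

Groups at the reacting atoms, as drawn: a phenyl ring on C6 and two hydrogens on C7 in one molecule, a fluorophenyl ring on C2 and one hydrogen on C4 in the other, all in `c1ccc([C:6]#[N+:5][CH2-:7])cc1.Fc1ccccc1[C:2]#[CH:4]>>Fc1ccccc1[C:2]1=[CH:4][C:6](c2ccccc2)=[N:5][CH2:7]1`. The step drawn here, read from left to right, is a 1,3-dipolar cycloaddition of a nitrile ylide to an alkyne.

The ylide `c1ccc([C:6]#[N+:5][CH2-:7])cc1` is a chain of three atoms: C6, N5, C7. C6 carries the phenyl ring and is triply bonded to N5 as drawn. N5 carries the formal positive charge, and C7, a methylene end, carries the formal negative charge, so the molecule as a whole is neutral. N5 in the middle bears no substituent of its own. The alkyne `Fc1ccccc1[C:2]#[CH:4]` has a terminal carbon, C4, with its hydrogen, and an inner carbon, C2, bonded to the aryl ring. The fluorine stands on the ring carbon next to the one bonded to C2: it is ortho to the alkyne, on the ring and on neither reacting carbon. Both molecules are unsymmetrical, and the reaction as drawn pairs C6 with C4 and C7 with C2.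

Two bonds form: C6-C4 and C7-C2. C4-C2, triple in the alkyne, is a double bond in the product, and the carbon-nitrogen bond at C6, triple in the ylide, is a double bond there too. New in `Fc1ccccc1[C:2]1=[CH:4][C:6](c2ccccc2)=[N:5][CH2:7]1` is a five-membered ring of C2, C4, C6, N5 and C7, with no formal charges; C2 keeps its aryl ring, C4 its hydrogen, C6 its phenyl ring.

Barriers from the separated molecules, in electronic energy, in the gas phase, on geometries optimised at B3LYP-D3(BJ)/def2-SVP. Between B3LYP-D3(BJ)/def2-SVP and ωB97M-V/def2-TZVP this step's barrier moves by +4.2 kcal/mol: from 3.2 kcal/mol to 7.4 kcal/mol. That move has a median of +2.9 kcal/mol in its class (50 steps computed alike) and runs from +2.4 kcal/mol to +4.6 kcal/mol in eight of ten: this step lies inside that span. Add the class's median to a barrier at B3LYP-D3(BJ)/def2-SVP: in eight of ten or more of these steps the sum lay within 1.7 kcal/mol of the barrier at ωB97M-V/def2-TZVP; on a next step of the class allow for as much. On this step itself 3.2 kcal/mol with the median added gives 6.1 kcal/mol, 1.3 kcal/mol from the 7.4 kcal/mol at ωB97M-V/def2-TZVP: within that allowance; taken as it is, the barrier at B3LYP-D3(BJ)/def2-SVP misses that at ωB97M-V/def2-TZVP by 4.2 kcal/mol; this step is itself among the 50 steps counted.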